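`C/[N:9]=[N+:1](\C)[N-:4]C(=O)C(F)(F)F.COC[C:7]#[CH:6]>>COC[C:7]1=[CH:6][N:9](C)[N:1](C)[N:4]1C(=O)C(F)(F)F`

`C/[N:9]=[N+:1](\C)[N-:4]C(=O)C(F)(F)F.c1cc([C:7]#[CH:6])co1>>C[N:9]1[N:1](C)[N:4](C(=O)C(F)(F)F)[C:7](c2ccoc2)=[CH:6]1`

The pair shown is made of two reactions of a single class: from left to right as drawn, a 1,3-dipolar cycloaddition of an azimine to an alkyne each time.

One group changes between the two drawings: C7 carries a methoxymethyl group in the methoxymethyl member and a 3-furyl group in the 3-furyl member. On the left-hand side of each reaction stand two separate molecules. One is the same azimine in both members, a chain of three nitrogens, N9, N1 and N4, with a methyl group on N9, a methyl group on N1 and a trifluoroacetyl group on N4; N1 carries a formal plus charge, N4 a formal minus charge, and N9-N1 is drawn as a double bond. The other is a terminal alkyne, with C6 bearing a hydrogen and C7 bearing the varied group. On the right-hand side of each reaction stands one molecule, with a five-membered ring made of C6, C7, N9, N1 and N4. The right-hand side has two bonds that the left-hand side has not: N9-C6 and N4-C7. No bond is gone outright. N9-N1 drops to a single bond, C6-C7 is a triple bond on the left-hand side and a double bond on the right-hand side, and the formal charges on N1 and N4 are gone. The varied group sits directly on C7, an atom whose bonds change: on the left-hand side C7 is an alkyne carbon, and on the right-hand side it is the ring carbon bonded to N4. In the methoxymethyl member the methylene carbon of the group is attached to C7, and in the 3-furyl member a carbon of the furan ring.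

What is compared throughout is the reaction energy at B3LYP-D3(BJ)/def2-SVP in the gas phase; lower means more negative or less positive, and a lower member is named only where the two differ by more than 1.0 kcal/mol; for both members the reaction energy is taken between the separate, relaxed molecules of the two sides, right-hand side less left-hand side; reactants and products keep the structures optimised at B3LYP-D3(BJ)/def2-SVP, where their harmonic frequencies are computed as well; each free energy is that of ideal gases at 1 atm and 298.15 K; where two molecules become one, the free motion of two is traded for vibration in one, and the entropy so lost puts the reaction energy in free energy above the electronic one. In electronic energy, -66.7 kcal/mol is computed as the reaction energy of the methoxymethyl member, -64.4 kcal/mol as that of the 3-furyl member: the methoxymethyl member is lower in reaction energy by 2.3 kcal/mol. The reaction energies in free energy are -48.2 kcal/mol (the methoxymethyl member) and -45.5 kcal/mol (the 3-furyl member), so that the methoxymethyl member lies 2.7 kcal/mol lower. Run the 3-furyl member's reaction forwards and the methoxymethyl member's backwards, on paper: the energy of that exchange is the 3-furyl member's reaction energy less the methoxymethyl member's. The step from electronic energy to free energy changes the reaction energy of the methoxymethyl member by +18.5 kcal/mol and that of the 3-furyl member by +18.9 kcal/mol; with its sign, the difference is +2.3 kcal/mol before and +2.7 kcal/mol after the change, 0.4 kcal/mol apart. For 570 pairs from 377 reactions of the class, by size, reaction energies shift by 17.1 kcal/mol in the median and differences change by 0.7 kcal/mol; eight in ten differences change by no more than 1.3 kcal/mol; a lower member is named in electronic energy in 447 pairs; in free energy that member stays lower in 418, gives way in 1, and the call is too close in 28; this pair was itself counted. Looking ahead to the next pair of this class, the difference in electronic energy serves as the estimate in free energy, to within 1.3 kcal/mol eight times out of ten; of the 447 ranked pairs the ranking survives in 418; the 0.7 kcal/mol of a difference compares with 17.1 kcal/mol for a reaction energy on its own: at least double; whether the harmonic treatment is right in itself, these counts do not say. This pair: a change of 0.4 kcal/mol in the difference, within the 1.3 kcal/mol that covers eight pairs in ten; and the methoxymethyl member keeps the lower reaction energy from electronic energy to free energy.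

How often such an estimate holds was counted on some computed cases of the class; for further cases it may hold less often.

The electronic reaction energies are better taken from ωB97M-V/def2-TZVP, which on the same geometries gives -63.3 kcal/mol for the methoxymethyl member and -60.9 kcal/mol for the 3-furyl member.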